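The forecaster thought at once of a ring when it saw the two structures of this case. The step is drawn as `C[Si](C)(C)C[C@H:1]([C:3]#[CH:9])[O:7][S:5]C>>C[Si](C)(C)C[CH:1]=[C:3]=[CH:9][S@:5](C)=[O:7]`. On the left side, C1 carries one hydrogen, a trimethylsilylmethyl group, the alkyne carbon C3 and the oxygen O7. O7 is joined to the sulfur S5, and S5 bears a methyl group. The alkyne ends in C9, which carries a hydrogen. On the right side, the three carbons C1, C3 and C9 form a cumulated chain, and C1 still holds the trimethylsilylmethyl group. S5 is now bonded to C9, keeps its methyl group and is drawn with a double bond to O7. Two drawn changes define the step: C9-S5 forms and C1-O7 breaks. C3-C1 rises to a double bond, and the triple bond C9-C3 is drawn as a double bond in the product.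

The step drawn here, read from left to right, is a [2,3]-sigmatropic rearrangement of a propargylic sulfenate to an allenyl sulfoxide.

The forecaster pictured C1, O7, S5, C9 and C3 closing a ring of five atoms at the transition state. It reasoned that C1-O7 would loosen as the sulfur lone pair attacked C9. The forecaster argued that the strong sulfur-oxygen double bond of the product should pull the step clearly downhill. The forecaster judged that shifts of this kind should go readily, and it guessed a barrier on that ground. It reasoned that the alkyne would need to bend only slightly. Together with the downhill step, that should leave a transition state resembling the reactant more than the product. At that point C1-O7 should be stretched yet unsevered, and C9-S5 should remain long, short of its final length. The forecaster concluded that the transition state would be early.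

The energy of the step is the place to begin. The level is ωB97M-V/def2-TZVP//B3LYP-D3(BJ)/def2-SVP in the gas phase, the energies are given in electronic energy and a barrier is counted from the minimum at the reactant end of the path, unless something else is named. The overall balance of the step is a -4.6 kcal/mol reaction energy between the minima at the two ends of the path, in electronic energy at ωB97M-V/def2-TZVP//B3LYP-D3(BJ)/def2-SVP in the gas phase. The computed profile then has a 23.3 kcal/mol barrier above the minimum at the reactant end of the path, in electronic energy at ωB97M-V/def2-TZVP//B3LYP-D3(BJ)/def2-SVP in the gas phase. The blind forecast of 18.0 kcal/mol for the barrier in electronic energy above the minimum at the reactant end of the path at ωB97M-V/def2-TZVP//B3LYP-D3(BJ)/def2-SVP in the gas phase lies 5.3 kcal/mol under the calculated value.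

The next question concerns the saddle point itself, which has a single imaginary frequency of 268i cm-1. The path runs in one stage. Of the stretching of the two forming and breaking bonds in the imaginary mode, C9-S5 makes up 46%, and of the stretching of the two forming and breaking bonds in the imaginary mode, C1-O7 makes up 54%.

Take the breaking bond. The optimised structures have C1-O7 measuring 1.44 Å at the reactant end of the path and C1-O7 measuring 1.92 Å at the transition state. The forecast of 1.95 Å for C1-O7 is 0.03 Å longer than the calculated value and counts as a hit.

Now the bond that forms. The path ends with C9-S5 measuring 1.84 Å at the product end of the path, and the saddle point has C9-S5 measuring 2.44 Å at the transition state. The forecast of 2.40 Å for C9-S5 is 0.04 Å shorter than the calculated value and counts as a hit.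

The electronic structure of the saddle point comes next. For what follows, by bond order is meant the Wiberg bond order in the IAO basis, by charge the IAO charge, at B3LYP-D3(BJ)/def2-SVP. In these terms the two drawn changes appear as C9-S5 with a bond order of 0.31 at the transition state and C1-O7 with a bond order of 0.45. Beside them stand C3-C1 with a bond order of 1.34, O7-S5 with a bond order of 1.11 and C9-C3 with a bond order of 2.46.

Charges on the atoms of the ring can be set beside those of the reactant. For the sulfur the calculation places S5 with a charge of 0.32 e at the reactant end of the path beside S5 with a charge of 0.63 e at the transition state. The oxygen pairs O7 with a charge of -0.51 e at the reactant end of the path with O7 with a charge of -0.67 e at the transition state. The carbon that parts from it pairs C1 with a charge of 0.10 e at the reactant end of the path with C1 with a charge of 0.02 e at the transition state.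

The remaining question is where the transition state stands along the path. C9-S5 stands at 38% of its change in bond order, and C1-O7 stands at 52% of its change in bond order. The two forming and breaking bonds have made 45% of their change in bond order on average. The blind forecast that the transition state would be early does not hold: the transition state is central.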